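Start with me at the reactant end of the path, where you have two partners on the board. Here is the whole step as drawn: `CCOC[C:7](COCC)=[O+:8][O-:5].[NH3:1]>>CCOC[C:7](COCC)([O:8][OH:5])[NH2:1]`. The step drawn here, read from left to right, is an addition of an N-H bond across a carbonyl oxide.

Take the left side of the drawing. The carbonyl oxide is `CCOC[C:7](COCC)=[O+:8][O-:5]`, and you can read it atom by atom. C7 carries two identical arms, each a methylene group joined through oxygen to an ethyl group. C7 is drawn with a double bond to O8. O8 bears a positive formal charge and a single bond to O5, and O5 bears a negative formal charge. The other partner is ammonia, `[NH3:1]`. Its nitrogen is N1, and of its three hydrogens the one that moves is called H1.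

Now look at the right side, `CCOC[C:7]([NH2:1])(COCC)[O:8][OH:5]`, and read off what must change. N1 now stands on C7, so C7-N1 forms. The former H1 now stands on O5, so O5-H1 forms and N1-H1 breaks. C7-O8 drops to a single bond. C7 carries four single bonds in this structure: to N1, to O8 and to its two arms. O8 and O5 remain linked, and the drawing has lost both formal charges.

That leaves you with open matters: how high the step stands, where its transition state lies, and in what order these bonds change. We take them in turn as we walk the path. You need two conventions for the walk. The setting, unless another is named: electronic energy, B3LYP-D3(BJ)/def2-SVP, the gas phase, with a barrier measured from the complex of the two partners. Bond orders are Wiberg bond orders in the IAO basis and charges are IAO charges.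

Now fix your eye on the atoms C7, N1, O5 and H1. The point at 1% of the stretch of the path in which the bonds change has an electronic energy at B3LYP-D3(BJ)/def2-SVP in the gas phase of 2.8 kcal/mol above the complex of the two partners, with 2.32 Å for C7-N1 (bond order 0.15), 2.31 Å for O5-H1 (0.03), 1.02 Å for N1-H1 (0.90). The path has a single stage. Where does the transition state lie? The transition state comes at 20% of the stretch of the path in which the bonds change. How high is it? The calculation gives a 3.3 kcal/mol barrier above the complex of the two partners, in electronic energy at B3LYP-D3(BJ)/def2-SVP in the gas phase, and right beside it stands a 4.6 kcal/mol barrier above the complex of the two partners, in electronic energy at ωB97M-V/def2-TZVP//B3LYP-D3(BJ)/def2-SVP in the gas phase. How far have the bonds come there, by bond order? The three forming and breaking bonds have made 12% of their change in bond order at the transition state, on average: by that measure (under 40% early, over 60% late) it is early; where it lies on the way, in per cent of the stretch, is another measure. Which of the two forming bonds has come further? At the transition state, O5-H1 is less advanced than C7-N1.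

Look again at C7-N1, O5-H1 and N1-H1. The point at 25% of the stretch of the path in which the bonds change has an electronic energy at B3LYP-D3(BJ)/def2-SVP in the gas phase of 3.2 kcal/mol above the complex of the two partners, with 2.10 Å for C7-N1 (bond order 0.31), 2.10 Å for O5-H1 (0.06), 1.03 Å for N1-H1 (0.86). At 25% of that stretch the path is not yet at its end: the energy there lies 42.7 kcal/mol above the minimum at the product end of the path. The calculation finds a reaction energy that comes to -39.5 kcal/mol between the minima at the two ends of the path, in electronic energy at B3LYP-D3(BJ)/def2-SVP in the gas phase. Do the bonds change together or one after the other? Along the path C7-N1 changes before O5-H1. At what point of the stretch does each of the two forming bonds reach the middle of its change? C7-N1 reaches half of its change at 46% of the stretch of the path in which the bonds change, and O5-H1 reaches half of its change at 79% of that stretch. And what about the two bonds at H1? Along the path O5-H1 and N1-H1 change together.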